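The methoxy member: `CO[c:4]1[cH:6][cH:8]c(=O)o[cH:7]1.C[C:5]#[CH:1]>>CO[C:4]1=[CH:6][C@@H:8]2C(=O)O[C@H:7]1[C:5](C)=[CH:1]2`

The phenyl member: `O=c1o[cH:7][c:4](-c2ccccc2)[cH:6][cH:8]1.C[C:5]#[CH:1]>>C[C:5]1=[CH:1][C@H:8]2C(=O)O[C@@H:7]1[C:4](c1ccccc1)=[CH:6]2`

Taken from left to right as drawn, the one reaction is a Diels-Alder reaction of a 2-pyrone with an alkyne and so is the other.

One change between the two structures: the group on C4 is a methoxy group in the methoxy member and a phenyl group in the phenyl member. In each member the left-hand side is two molecules, a six-membered pyrone ring and propyne; the right-hand side is one bridged bicyclic molecule. Propyne brings C5, which carries the methyl group, and C1, which carries the hydrogen. In the pyrone, C7 is the ring carbon bonded to the ring oxygen, and C8 the ring carbon bonded to the carbonyl carbon.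

The bond changes are the same in both members. The right-hand side has two bonds that the left-hand side lacks: C8-C1 forms and C7-C5 forms. Nothing breaks outright: every pair of atoms bonded on the left is still bonded on the right. C4-C7 drops to a single bond, and so does C8-C6. C6-C4 rises to a double bond. C1-C5 is a triple bond on the left and a double bond on the right. The carbonyl carbon and the ring oxygen end up as the bridge between C8 and C7.

The changed group stands on C4 on both sides. C4 gets no new bond, but both its ring bonds to C7 and C6 are among those that change, and it is next to C7, an atom of a new bond. C8, the other pyrone atom with a new bond, lies two bonds from C4, through C6.

The level B3LYP-D3(BJ)/def2-SVP and the gas phase are common to the four reaction energies; reaction energies are ranked with their signs, the more negative being the lower, and not ranked at 1.0 kcal/mol or less apart; reactants and products keep the structures optimised at B3LYP-D3(BJ)/def2-SVP, where their harmonic frequencies are computed as well; either member's reaction energy is a difference between the separate, relaxed molecules of the two sides: right-hand side less left-hand side; each free energy is that of ideal gases at 1 atm and 298.15 K; where two molecules become one, the free motion of two is traded for vibration in one, and the entropy so lost puts the reaction energy in free energy above the electronic one. For the reaction energy in electronic energy the calculation returns -41.5 kcal/mol for the methoxy member and -38.3 kcal/mol for the phenyl member: the methoxy member is lower in reaction energy by 3.2 kcal/mol. The methoxy member has a reaction energy of -24.2 kcal/mol in free energy, the phenyl member one of -21.3 kcal/mol: the methoxy member is lower in reaction energy by 2.9 kcal/mol. Run the phenyl member's reaction forwards and the methoxy member's backwards, on paper: the energy of that exchange is the phenyl member's reaction energy less the methoxy member's. The shifts from electronic energy to free energy are +17.3 kcal/mol (the methoxy member) and +17.0 kcal/mol (the phenyl member); the difference was +3.2 kcal/mol and becomes +2.9 kcal/mol: a change of 0.3 kcal/mol. For 533 pairs from 315 reactions of the class, by size, reaction energies shift by 17.9 kcal/mol in the median and differences change by 0.6 kcal/mol; eight in ten differences change by no more than 1.9 kcal/mol; a lower member can be named in electronic energy in 414 pairs: in free energy the same member is lower in 359, the other in 2, and the call is too close in 53; this pair is part of that count. In the case of one more pair from this class, carry the difference in electronic energy over unchanged; eight times out of ten the difference in free energy lies within 1.9 kcal/mol of that; the ranking is kept in 359 of 414 ranked pairs; for a single reaction energy the median shift is 17.9 kcal/mol, two times the difference's 0.6 kcal/mol or more; agreement between the two settings is counted; the accuracy of the harmonic treatment is a separate matter. The rule, applied to this pair, misses by 0.3 kcal/mol, within the 1.9 kcal/mol allowed; the ranking is the same both times: the methoxy member lies lower in electronic energy and in free energy.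

How often such an estimate holds was counted on some computed cases of the class; for further cases it may hold less often.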